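`C/[N+:7]([O-:4])=[CH:2]/c1cccs1.N#CC[CH:6]=[CH2:5]`

Bonds to make: C2-C5 forms and O4-C6 forms. No pair of atoms comes apart in the drawing, but C2-N7 drops to a single bond, and C5-C6 drops to a single bond as well. The whole step as drawn: `C/[N+:7]([O-:4])=[CH:2]/c1cccs1.N#CC[CH:6]=[CH2:5]>>C[N:7]1[O:4][C@@H:6](CC#N)[CH2:5][C@H:2]1c1cccs1`. As drawn, from left to right, this step is a 1,3-dipolar cycloaddition of a nitrone to an alkene.

Reading the left side atom by atom. N7 carries a methyl group and the formal positive charge, and it is double-bonded to C2. O4 sits on N7 and holds the formal negative charge. C2 carries one hydrogen and the thiophene ring, attached through the ring carbon next to sulfur. In the alkene, C5 is the terminal methylene end and C6 is the inner carbon. C6 bears the cyanomethyl group, a methylene with the cyano group on it.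

The right side has a five-membered ring with nitrogen and oxygen as neighbours. Walking round it: N7, O4, C6, C5, C2, and back to N7. N7 keeps its methyl group, C6 keeps the cyanomethyl group and C2 keeps the thiophene ring. C5 is now a methylene between C2 and C6. Both formal charges are gone, and C2 and C6 are drawn as stereocentres.

The path studied here runs through the exo transition state, with cyanomethyl as the reference group. For these notes, energies are given in electronic energy at B3LYP-D3(BJ)/def2-SVP in the gas phase and a barrier is counted from the complex of the two partners, unless something else is named. Also, bond orders are Wiberg bond orders in the IAO basis.

Start with the atom pairs C2 and C5, O4 and C6. 2% of the way along the stretch of the path in which the bonds change, the electronic energy at B3LYP-D3(BJ)/def2-SVP in the gas phase lies 7.3 kcal/mol above the complex of the two partners; C2-C5 measures 2.70 Å (bond order 0.05), O4-C6 measures 2.54 Å (0.06).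

Where does the transition state lie? The transition state comes at 52% of the stretch of the path in which the bonds change.

How high does it stand? The calculation finds a 21.2 kcal/mol barrier in electronic energy above the complex of the two partners at B3LYP-D3(BJ)/def2-SVP in the gas phase. Beside that barrier stands a 23.0 kcal/mol barrier in electronic energy above the complex of the two partners at ωB97M-V/def2-TZVP//B3LYP-D3(BJ)/def2-SVP in the gas phase.

How far along are the forming bonds at that point? At the transition state the two forming bonds stand, on average, at 44% of their change in bond order; under 40% counts as early and over 60% as late, so it is central; the per cent of the stretch measures something else, the place on the way. Along the path the bonds change in one stage.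

Look again at C2-C5 and O4-C6. 98% of the way along the stretch of the path in which the bonds change, the electronic energy at B3LYP-D3(BJ)/def2-SVP in the gas phase lies 4.8 kcal/mol below the complex of the two partners; C2-C5 measures 1.60 Å (bond order 0.93), O4-C6 measures 1.57 Å (0.86). The point at 98% of that stretch is not the path's end: its energy stands 6.5 kcal/mol above the minimum at the product end of the path. The whole step has a -11.3 kcal/mol reaction energy in electronic energy between the minima at the two ends of the path at B3LYP-D3(BJ)/def2-SVP in the gas phase.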